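What exactly do people mean by "the barrier" of a step, when one saddle point seems to carry several numbers?

Let us begin with the drawing and with the atoms that take part: `Fc1cccc(/[CH:7]=[CH:5]\[CH2:4][SiH3:1])c1>>Fc1cccc([C@@H:7]([CH:5]=[CH2:4])[SiH3:1])c1`. On the left, the silyl group Si1 sits on the methylene carbon C4. Next to C4 stands C5, and C5 is joined by a double bond to C7. C7 carries a hydrogen and the benzene ring with its fluorine. On the right, the silyl group sits on C7, beside the same ring, and the double bond lies between C5 and C4 at the end of the chain.

As drawn, from left to right, this step is a 1,3-silyl shift of an allylsilane.

Reading the two sides against each other, Si1-C7 forms and Si1-C4 breaks. C5-C7 drops to a single bond, and C4-C5 rises to a double bond. So the silyl group moves from C4 to C7, past C5.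

Three questions are open. How high does the saddle point between these two structures stand? How far does that height depend on the level of theory used for the energy? And where does the step lead, measured between its two ends?

Any height needs a starting point and a way of counting: barriers are counted from the reactant at its lowest located minimum; unless something else is named they are given in electronic energy, in the gas phase, at ωB97M-V/def2-TZVP//B3LYP-D3(BJ)/def2-SVP. On that convention, the calculation arrives at a 48.2 kcal/mol barrier in electronic energy above the reactant at its lowest located minimum at ωB97M-V/def2-TZVP//B3LYP-D3(BJ)/def2-SVP in the gas phase.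

Your several numbers come in when the level of theory varies: keeping the structures of the saddle point and of the minima on both sides as B3LYP-D3(BJ)/def2-SVP gave them, the barrier in electronic energy above the reactant at its lowest located minimum in the gas phase is 48.2 kcal/mol at B3LYP-D3(BJ)/def2-SVP, 48.4 kcal/mol at M06-2X/6-31G(d), 46.3 kcal/mol at M06-2X/def2-TZVP, 50.5 kcal/mol at ωB97X-D/6-311+G(d,p) and 48.2 kcal/mol at ωB97M-V/def2-TZVP.

Each of these can also be read against the level that supplied the geometries, which gives a second way of quoting the same comparison. Taking them one at a time, set against B3LYP-D3(BJ)/def2-SVP, M06-2X/6-31G(d)//B3LYP-D3(BJ)/def2-SVP moves the barrier, counted from the reactant at its lowest located minimum, by 0.2 kcal/mol, which counts as about the same, both in electronic energy in the gas phase. Moving on, set against B3LYP-D3(BJ)/def2-SVP, M06-2X/def2-TZVP//B3LYP-D3(BJ)/def2-SVP lowers the barrier, counted from the reactant at its lowest located minimum, by 1.9 kcal/mol, both in electronic energy in the gas phase. And for the last of the three, set against B3LYP-D3(BJ)/def2-SVP, ωB97X-D/6-311+G(d,p)//B3LYP-D3(BJ)/def2-SVP raises the barrier, counted from the reactant at its lowest located minimum, by 2.3 kcal/mol, both in electronic energy in the gas phase.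

Last comes the question of where the step leads, from the left-hand structure to the right-hand one. The step has a 4.0 kcal/mol reaction energy in electronic energy between the minima at the two ends of the path at B3LYP-D3(BJ)/def2-SVP in the gas phase. It also has a 2.8 kcal/mol reaction energy in electronic energy between the minima at the two ends of the path at ωB97M-V/def2-TZVP//B3LYP-D3(BJ)/def2-SVP in the gas phase.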